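A: Start with the drawn structure, `[H]/N=[CH:9]\[CH2:6][CH:7]=[O:3]`. A methylene carbon, C6, sits between two unsaturated ends. On one side is the formyl carbon C7, which carries H7 and the doubly bonded O3. On the other side is the imine carbon C9, which carries H9 and a doubly bonded nitrogen with its own hydrogen.

B: And the products?

A: Three fragments: `[C-:7]#[O+:3]`, `[CH2:6]=[C:9]=N` and `[H][H]`. C7-H7 breaks, C9-H9 breaks and C6-C7 breaks, while H9-H7 forms. C6-C9 rises to a double bond and C7-O3 to a triple bond. The atoms H7, C7, C6, C9 and H9 make up a five-membered ring at the transition state, and O3 stands outside it.

B: What would somebody say who has only the structures?

A: The forecaster reasoned, mistakenly, that neither the oxygen nor the nitrogen offers a lone pair that would weaken the breaking bonds; an in-plane lone pair on O3 does weaken C7-H7 and C6-C7 by donating into their antibonding orbitals. It reasoned that a neutral closed-shell loss of dihydrogen with carbon-carbon cleavage is orbitally constrained, so the barrier should be very large. The forecaster assumed that the products would lie above the reactant, so the transition state was expected late.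

B: And the timing?

A: The forecaster argued that the formyl carbon could release the methylene only once it had begun to shed its hydrogen. The two carbon-hydrogen bonds were expected to stretch while the hydrogens pair up, and the carbon-carbon bond was expected to give way afterwards. The forecaster pictured two stages through one transition state: hydrogen pairing, then scission.

B: Then the conventions, before any value.

A: For the energies, the level is B3LYP-D3(BJ)/def2-SVP in the gas phase and the energies are given in electronic energy, unless something else is named; a barrier is counted from the minimum at the reactant end of the path. For the bonding, by bond order is meant the Wiberg bond order in the IAO basis, by charge the IAO charge.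

B: Take a point on the climb. Where do the two hydrogens stand relative to each other and to their carbons?

A: 27% into the stretch of the path in which the bonds change, the electronic energy at B3LYP-D3(BJ)/def2-SVP in the gas phase stands at 68.6 kcal/mol above the minimum at the reactant end of the path; H9-H7 is 1.18 Å long (bond order 0.20), C7-H7 is 1.38 Å long (0.64), C9-H9 is 1.33 Å long (0.67), C6-C7 is 1.98 Å long (0.68).

B: Where along this stretch is the top?

A: In the calculation, the transition state lies at 45% of the stretch of the path in which the bonds change. The blind forecast that the transition state would be late holds: judged by how far the bond changes have come, the transition state is late.

B: How high is it?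

A: The path's own top is a barrier in electronic energy above the minimum at the reactant end of the path at B3LYP-D3(BJ)/def2-SVP in the gas phase that comes to 82.9 kcal/mol. On the same geometry, the second level yields a barrier in electronic energy above the minimum at the reactant end of the path at ωB97M-V/def2-TZVP//B3LYP-D3(BJ)/def2-SVP in the gas phase that comes to 87.5 kcal/mol.

B: Against the estimate?

A: The blind forecast of 72.0 kcal/mol for the barrier in electronic energy above the minimum at the reactant end of the path at B3LYP-D3(BJ)/def2-SVP in the gas phase was 10.9 kcal/mol too low.

B: Now the two carbon-hydrogen bonds. How do they go relative to each other?

A: By the computed bond orders, along the path C7-H7 and C9-H9 change together.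

B: And the imine carbon-hydrogen bond against the carbon-carbon bond?

A: On that sequence, the blind forecast that C9-H9 would change before C6-C7 along the path has the bond orders leaning its way: they are about level at the point on the climb and put C9-H9 ahead near the product end, though not by enough on every measure for a firm call.

B: How many stages does the path have?

A: The forecast that the path would run in two stages does not hold: the path has a single stage.

B: Finish at the product end. What is left between the carbon monoxide carbon and the methylene, and how does the dihydrogen look?

A: 98% into the stretch of the path in which the bonds change, the electronic energy at B3LYP-D3(BJ)/def2-SVP in the gas phase stands at 59.1 kcal/mol above the minimum at the reactant end of the path; H9-H7 is 0.76 Å long (bond order 0.95), C7-H7 is 2.14 Å long (0.03), C9-H9 is 2.41 Å long (0.01), C6-C7 is 2.32 Å long (0.13).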